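Notes to self, structures before anything else: `C[C@H:7]1[C:9](=O)[CH:3]=[C:4]1c1ccc([N+](=O)[O-])cc1>>C/[CH:7]=[C:4](\c1ccc([N+](=O)[O-])cc1)[CH:3]=[C:9]=O`. Groups on the reacting atoms: C7 carries a methyl group and one hydrogen, and it is bonded to C9, the carbonyl carbon. C4, the other ring neighbour of C7, carries the aryl ring with its nitro group para to the ring bond. C3 carries one hydrogen and sits between C9 and C4, double-bonded to C4. The drawn ring has four members, one of them a carbonyl carbon.

On the right-hand side that ring is gone. C9-C7 breaks, and it is the one bond that does. C3-C4 drops to a single bond. C4-C7 rises to a double bond. C9-C3 rises to a double bond too, which leaves C9 double-bonded to both C3 and its oxygen.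

The step drawn here, read from left to right, is an electrocyclic ring opening of a cyclobutenone to a vinylketene.

Still open: how stretched is C9-C7 at the saddle point? How far have C9-C3, C4-C7 and C3-C4 moved by then? Does charge shift across the breaking bond? How high is the climb, and where does the step end?

A convention for what comes next: the bond orders are of Wiberg's kind, in the IAO basis and the charges are IAO charges, at B3LYP-D3(BJ)/def2-SVP. Breaking bond: the optimised structures show C9-C7 at 1.57 Å at the reactant end of the path and C9-C7 at 2.09 Å at the transition state. How far has it come in bond order? The calculation has a bond order of 0.43 for C9-C7, and C9-C7 stands at 56% of its change in bond order. Around it stand a bond order of 1.35 for C9-C3, a bond order of 1.29 for C4-C7 and a bond order of 1.35 for C3-C4. Placing the saddle point on the path, the transition state is central, and along the path the bonds change in one stage.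

Now the two ends of the breaking bond. The starting structure has 0.37 e on C9 at the reactant end of the path with -0.15 e on C7. Beside these stand 0.39 e on C9 at the transition state with -0.20 e on C7.

Energies next, and for all of them the level is ωB97M-V/def2-TZVP//B3LYP-D3(BJ)/def2-SVP in the gas phase and the energies are given in electronic energy with zero-point energy, unless something else is named; a barrier is counted from the reactant at its lowest located minimum. How high is the climb? The calculation gives a 25.9 kcal/mol barrier above the reactant at its lowest located minimum, in electronic energy with zero-point energy at ωB97M-V/def2-TZVP//B3LYP-D3(BJ)/def2-SVP in the gas phase. And the far end of the step? It comes with a reaction energy between the reactant and the product, each at its lowest located minimum, in electronic energy with zero-point energy at ωB97M-V/def2-TZVP//B3LYP-D3(BJ)/def2-SVP in the gas phase that comes to -0.5 kcal/mol.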